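`FC(F)(F)[C:4]1=[CH:1][C@@H:9](C2CC2)[O:8]1>>FC(F)(F)[C:4](/[CH:1]=[CH:9]/C1CC1)=[O:8]`

`CC(=O)c1ccc([C@H:9]2[CH:1]=[C:4](C(F)(F)F)[O:8]2)cc1>>CC(=O)c1ccc(/[CH:9]=[CH:1]/[C:4](C(F)(F)F)=[O:8])cc1`

Read from left to right, both reactions drawn here are of one class: each is a four-electron ring opening of a 2H-oxete.

Both the cyclopropyl member and the 4-acetylphenyl member start from the same four-membered ring, made of three carbons and one oxygen, with one double bond in the ring and a trifluoromethyl group on it. Going round the ring, O8 is bonded to C4 and C9, and C1 sits between C4 and C9. The ring double bond is C4-C1, and the trifluoromethyl group stands on C4. C1 carries one hydrogen. C9 carries one hydrogen and the group that differs, and it is a stereocentre in each reactant.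

The bond changes as drawn are the same in both reactions. O8-C9 breaks, and that opens the ring. No bond forms between atoms that were apart. O8-C4 rises to a double bond, C1-C9 rises to a double bond, and C4-C1 drops to a single bond.

The one change from member to member is the group on C9: a cyclopropyl group in the cyclopropyl member, a 4-acetylphenyl group in the 4-acetylphenyl member. In both, that group sits directly on an atom that loses a bond. In the 4-acetylphenyl group, the acetyl group stands para to the benzene carbon bonded to C9.

Each product is a trifluoromethyl ketone, with O8 double-bonded to C4 and a trans double bond between C1 and C9. The group on C9 comes through unchanged.

No lower barrier is named where the two lie within 1.0 kcal/mol; for either member a barrier is the height above the reactant at its lowest located minimum; one set of geometries, from B3LYP-D3(BJ)/def2-SVP, serves both kinds of energy, and the harmonic frequencies come from there too; every barrier below is computed at B3LYP-D3(BJ)/def2-SVP in the gas phase; a free energy here means 298.15 K and an ideal gas at 1 atm for every molecule. The cyclopropyl member's barrier stands at 17.5 kcal/mol and the 4-acetylphenyl member's at 16.3 kcal/mol in electronic energy; the gap is 1.2 kcal/mol, and the lower barrier is the 4-acetylphenyl member's. In free energy one finds a barrier of 15.9 kcal/mol for the cyclopropyl member and of 15.2 kcal/mol for the 4-acetylphenyl member: the two lie 0.7 kcal/mol apart, too close to call. Between electronic energy and free energy the two barriers move by -1.6 kcal/mol (the cyclopropyl member) and -1.1 kcal/mol (the 4-acetylphenyl member): the gap (the 4-acetylphenyl member's barrier less the cyclopropyl member's) goes from -1.2 kcal/mol to -0.7 kcal/mol and so moves by 0.5 kcal/mol. For the 368 pairs counted in this class, which 264 reactions make up, barriers move by 1.9 kcal/mol in the median, gaps by 0.4 kcal/mol, each taken without its sign; in eight of ten pairs the gap moves by 1.0 kcal/mol at most; the order that is called in electronic energy, in 296 pairs, stands in free energy in 282, is turned round in none and is too close to call in 14; this pair is among those counted. As for a further pair of this class, what the gap is in electronic energy serves as the estimate in free energy, and 1.0 kcal/mol is what eight of ten keep within; the barriers themselves move at least twice as far: 1.9 kcal/mol in the median against 0.4 kcal/mol; how true the harmonic treatment is lies outside these numbers. With 0.5 kcal/mol, the move of this pair's gap lies within the 1.0 kcal/mol that eight of ten keep; and the order that is called in electronic energy cannot be called in free energy.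

How often such an estimate holds was counted on some computed cases of the class; for further cases it may hold less often.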